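Student: How high is the boat barrier when the allyl group of `C=CCN(C)C(=C)C(F)F` moves from nitrogen to carbon, and what does the saddle point look like?

Tutor: Let us begin as a forecaster did who saw only the drawn structures. The forecaster pictured a single pericyclic shift, and it thought that no intermediate would be needed. The forecaster reasoned that the nitrogen lone pair should loosen the bond from nitrogen to the allyl group. It reasoned further that turning the enamine into an imine should release energy, so the step should be easier than the all-carbon version. The difluoromethyl group was expected to draw electron density out of the enamine, and the forecaster thought that this would raise the barrier a little. For the boat arrangement the forecaster expected extra repulsion between the two eclipsed fragments, so its barrier should lie above that of a chair. For the geometry, the forecaster argued that the breaking bond to nitrogen should be stretched beyond its single-bond length but should stay under the forming carbon-carbon distance. With an energy release in mind, the forecaster judged that the saddle point should not be late, and it expected both bonds to be about equally partial, so the guess was central.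

Now read the structures yourself. In `C[N:5]([CH2:7][CH:8]=[CH2:1])[C:3](C(F)F)=[CH2:2]` the nitrogen N5 carries a methyl group, the allyl carbon C7 and the enamine carbon C3. C3 bears the difluoromethyl group and the methylene end C2. In the product `C/[N:5]=[C:3](/C(F)F)[CH2:2][CH2:1][CH:8]=[CH2:7]` the allyl group sits on C2. C2-C1 forms and N5-C7 breaks. C3-N5 rises to a double bond and C2-C3 drops to a single bond. In the allyl part, C7-C8 rises to a double bond and C8-C1 drops to a single bond. The reacting atoms form a ring of six atoms at the transition state, here as a boat.

Take the geometry bond by bond. The optimised saddle point has C2-C1 measuring 2.43 Å at the transition state. The forecast of 2.15 Å for C2-C1 is 0.28 Å shorter than the calculated value. The bond to nitrogen starts as N5-C7 measuring 1.46 Å at the reactant end of the path, and the same saddle point has N5-C7 measuring 2.15 Å at the transition state. On this second distance, the forecast of 1.95 Å for N5-C7 is 0.20 Å shorter than the calculated value.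

How far have the two bonds come? A convention comes in here: by bond order is meant the Wiberg bond order in the IAO basis, by charge the IAO charge, at B3LYP-D3(BJ)/def2-SVP. In the calculation, C2-C1 has covered 29% of the way to its product bond order at the transition state, while N5-C7 has covered 61% of the way to its product bond order. Averaged, the two forming and breaking bonds have made 45% of their change in bond order on average. As to the position along the path, the blind forecast that the transition state would be central holds: the transition state is central.

That leaves the height you asked about. For the energies, the level is B3LYP-D3(BJ)/def2-TZVP//B3LYP-D3(BJ)/def2-SVP in the gas phase and the energies are given in electronic energy with zero-point energy, unless something else is named; a barrier is counted from the reactant at its lowest located minimum. The climb from the enamine to the boat is a barrier in electronic energy with zero-point energy above the reactant at its lowest located minimum at B3LYP-D3(BJ)/def2-TZVP//B3LYP-D3(BJ)/def2-SVP in the gas phase that comes to 37.5 kcal/mol. Concerning that height, the blind forecast of 33.0 kcal/mol for the barrier in electronic energy with zero-point energy above the reactant at its lowest located minimum at B3LYP-D3(BJ)/def2-TZVP//B3LYP-D3(BJ)/def2-SVP in the gas phase lies 4.5 kcal/mol under the calculated value.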